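`O=[C:3]1[CH2:7][CH:9]1O`

Notes to self on a small ring that comes apart.

C3 carries the carbonyl oxygen, C9 carries the hydroxyl group and one hydrogen, and C7 is the methylene carbon of the ring, bonded to both. H7 is one of the two hydrogens on C7. All three carbons belong to one three-membered ring. The reaction as drawn: `O=[C:3]1[CH2:7][CH:9]1O>>O=[C:3]=[CH:7][CH2:9]O`.

Reading across the arrow, C9-H7 forms, C7-H7 breaks and C9-C3 breaks. C7-C3 rises to a double bond. C3 ends up with two double bonds, one to oxygen and one to C7, so the right-hand side is a ketene, and the three-membered ring is gone. C7 and C9 stay bonded on both sides. The hydroxyl group stays on C9, the carbon that receives H7, and the carbonyl oxygen stays on C3.

From the structures one would expect a ring opening coupled to a shift of hydrogen. The forecaster reasoned that the hydroxyl oxygen should donate into an orbital emptying on C9. It reasoned that C9 would then be a good acceptor for the moving hydrogen. The forecaster judged that breaking a ring bond and moving a hydrogen in one transition state would be costly, and it thought that the return from the opened ring and the ketene would come only after the saddle. The forecaster expected an uneven path because the hydroxyl group should steady a stretched, partly open ring. C9-C3 was expected to loosen first, and the hydrogen should move only then. The forecaster expected C7-H7 to change before C9-H7. It concluded that the transition state would be late, with the ring largely open and H7 still mostly on C7. It also concluded that the path would run in two stages.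

Now the path itself. The level is B3LYP-D3(BJ)/def2-SVP in the gas phase and the energies are given in electronic energy, unless something else is named; a barrier is counted from the minimum at the reactant end of the path. Bond orders are Wiberg bond orders in the IAO basis. Three bonds are worth watching all the way: C9-H7, C7-H7 and C9-C3.

Start with where H7 stands between C7 and C9, and with the state of the ring bond. 1% into the stretch of the path in which the bonds change, the electronic energy at B3LYP-D3(BJ)/def2-SVP in the gas phase stands at 30.9 kcal/mol above the minimum at the reactant end of the path; C9-H7 is 1.68 Å long (bond order 0.09), C7-H7 is 1.12 Å long (0.83), C9-C3 is 1.48 Å long (0.97).

Next, the top of the climb. Where does it lie along the stretch? The transition state lies at 27% of the stretch of the path in which the bonds change. Here the thing to look at is how H7 is shared between its two carbons, and what has become of the ring bond. 27% into the stretch of the path in which the bonds change, the electronic energy at B3LYP-D3(BJ)/def2-SVP in the gas phase stands at 51.1 kcal/mol above the minimum at the reactant end of the path; C9-H7 is 1.20 Å long (bond order 0.61), C7-H7 is 1.46 Å long (0.29), C9-C3 is 1.55 Å long (0.82). The forecast that H7 would still be mostly on C7 here does not hold, and the ring is less open than the forecaster expected. At 27% of that stretch the path is not yet at its end: the energy there lies 73.6 kcal/mol above the minimum at the product end of the path. The whole path carries a -22.5 kcal/mol reaction energy in electronic energy between the minima at the two ends of the path at B3LYP-D3(BJ)/def2-SVP in the gas phase.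

How high is the top of the climb? The calculation assigns the climb a barrier in electronic energy above the minimum at the reactant end of the path at B3LYP-D3(BJ)/def2-SVP in the gas phase that comes to 51.1 kcal/mol. Beside it stands a barrier in electronic energy above the minimum at the reactant end of the path at ωB97M-V/def2-TZVP//B3LYP-D3(BJ)/def2-SVP in the gas phase that comes to 51.1 kcal/mol. The blind forecast of 42.0 kcal/mol for the barrier in electronic energy above the minimum at the reactant end of the path at B3LYP-D3(BJ)/def2-SVP in the gas phase lies 9.1 kcal/mol under the calculated value.

Now the position of the saddle. The blind forecast that the transition state would be late does not hold: judged by how far the bond changes have come, the transition state is central. Seen bond by bond, at the transition state, C7-H7 is further along than C9-C3, and at the transition state, C9-H7 is further along than C9-C3.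

Do the bonds change together, or one after the other? Along the path C9-C3 lags behind C7-H7. Along the path C9-C3 lags behind C9-H7. The midpoints of the three changes go like this: C7-H7 is half changed at 20% of the stretch of the path in which the bonds change, C9-H7 is half changed at 21% of that stretch, and C9-C3 is half changed at 58% of that stretch. The forecast that C9-C3 would loosen first, with the hydrogen moving only then, does not hold. For the two bonds to H7, the blind forecast that C7-H7 would change before C9-H7 along the path stays open: the calculation does not settle it.

What about the shape of the whole path? The forecast that the path would run in two stages does not hold: the path has a single stage.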